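Start with the groups on the reacting atoms in `COC(=O)[C:8]#[N+:5][N-:4]C.COC[C:6]#[N:7]>>COC[c:6]1[n:4](C)[n:5][c:8](C(=O)OC)[n:7]1`.

The step drawn here, read from left to right, is a 1,3-dipolar cycloaddition of a nitrile imine to a nitrile.

In `C[N-:4][N+:5]#[C:8]C(=O)OC` a methyl ester group sits on C8, and C8 carries a triple bond to N5. N5 bears the formal positive charge and is joined to N4, which bears the formal negative charge and a methyl group. C8, N5 and N4 are the chain of three atoms that reacts. In `COC[C:6]#[N:7]` the nitrile carbon C6 holds a triple bond to N7, and a methoxymethyl group stands on C6, with its methylene carbon right next to the reacting carbon and its ether oxygen one atom further out. Two bonds form in this step: C8-N7 joins the carbon bearing the ester to the nitrile nitrogen, and N4-C6 joins the methylated nitrogen to the nitrile carbon. The new molecule `COC[c:6]1[n:7][c:8](C(=O)OC)[n:5][n:4]1C` is a neutral five-membered ring of two carbons and three nitrogens, in which C8-N5 and N7-C6 are ring bonds and no longer triple bonds. In that ring C8 bears the ester group, C6 the methoxymethyl group and N4 the methyl group.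

Counted from the separated molecules: electronic energies, gas phase, geometries from B3LYP-D3(BJ)/def2-SVP throughout. Between M06-2X/def2-TZVP and ωB97M-V/def2-TZVP this step's barrier moves by -2.0 kcal/mol: from 9.9 kcal/mol to 7.9 kcal/mol. That move has a median of -2.0 kcal/mol in its class (39 steps computed alike) and runs from -2.3 kcal/mol to -1.3 kcal/mol in eight of ten: this step lies inside that span. What carries over to a next step computed alike is the barrier at M06-2X/def2-TZVP plus the class's median, with an allowance of 0.7 kcal/mol, as an estimate of the barrier at ωB97M-V/def2-TZVP: in the class itself that held for eight of ten or more of the steps. On this step itself the barrier at M06-2X/def2-TZVP lies 2.0 kcal/mol from the one at ωB97M-V/def2-TZVP; the median added brings it to 7.9 kcal/mol, 0.0 kcal/mol away: within the allowance. This step is itself among the 39 steps counted.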